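`[H]/N=[C:1]1\[O:3][CH2:6][C@@H:2]1N`

Straight from the drawing: C1 carries an imine group, its neighbour C2 carries an amino group and one hydrogen, O3 sits on C1, and C6 is a methylene carbon between O3 and C2, all in `[H]/N=[C:1]1\[O:3][CH2:6][C@@H:2]1N>>N[CH:2]=[CH2:6].N=[C:1]=[O:3]`. This step is classed by the bonds that change in it: a carbon-carbon bond breaks, a carbon-oxygen bond breaks, a carbon-carbon single bond becomes a double bond and a carbon-oxygen single bond becomes a double bond; the other members are steps that start from one molecule, taken from two public data sets and computed anew, that share this pattern. Membership goes by the changing bonds and by which of them share an atom, not by what else the molecule bears; the largest member has 9 non-hydrogen atoms. The starting molecule is an oxetane: C1, O3, C6 and C2 close a ring of four atoms, and C2 is its one stereocentre. Two ring bonds break, C2-C1 and C6-O3, and these two share no atom. The one molecule comes apart into two. C2-C6 rises to a double bond, and O3-C1 rises to a double bond. At the saddle point the reacting atoms form a ring of four atoms. What is new on the product side is these two double bonds. One product is vinylamine, where C2 is now a stereocentre no longer and C6 is a methylene end. The other is isocyanic acid, where C1 now bears two double bonds, one to O3 and one to the imine nitrogen. Both barriers count from the minimum at the reactant end of the path, at B3LYP-D3(BJ)/def2-SVP in the gas phase, with geometries and harmonic frequencies of that level; in this class one molecule passes through the saddle point. At absolute zero the vibrations still hold energy, the zero-point energy; its change up to the saddle point corrects the electronic barrier. This step's barrier goes from 51.1 kcal/mol in electronic energy to 47.6 kcal/mol with zero-point energy: by -3.5 kcal/mol. 90 steps of the class are counted: their median correction is -3.1 kcal/mol, and four of five run from -4.0 kcal/mol to -2.4 kcal/mol; this step's correction lies inside that range. An estimate for a further step of the class: its electronic barrier with 3.1 kcal/mol taken off, give or take 0.9 kcal/mol; at least four counted steps in five bear that out. Applied here the rule yields 48.0 kcal/mol, the calculation 47.6 kcal/mol; that leaves 0.4 kcal/mol, which is inside the margin.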